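`FC(F)(F)[C:3]#[N+:5][S-:7].FC(F)(F)[C:6]#[CH:2]`

Trifluoromethyl groups sit on two of the reacting atoms, C3 and C6, a hydrogen sits on C2, and S7 carries nothing beyond its bond to N5: `FC(F)(F)[C:3]#[N+:5][S-:7].FC(F)(F)[C:6]#[CH:2]>>FC(F)(F)[c:3]1[n:5][s:7][cH:2][c:6]1C(F)(F)F`. The step drawn here, read from left to right, is a 1,3-dipolar cycloaddition of a nitrile sulfide to an alkyne. The left-hand molecule is a chain: the trifluoromethyl group, then C3, triple-bonded to N5, then S7 at the end. N5 bears a formal plus charge and S7 a formal minus charge. The right-hand molecule is a terminal alkyne, with C6 and C2 joined by a triple bond; C6 bears the trifluoromethyl group and C2 is the end carbon with its hydrogen. The product is one neutral molecule, an isothiazole: a five-membered ring running C3, N5, S7, C2, C6 and back to C3. Two bonds are new on the product side. C3-C6 forms between the nitrile carbon and the substituted alkyne carbon, and S7-C2 forms between the sulfur and the alkyne end carbon. No bond is gone outright. The triple bonds C3-N5 and C6-C2 are both drawn as ring bonds in the product. The formal charges on N5 and S7 are gone.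

One set of geometries, optimised at B3LYP-D3(BJ)/def2-SVP, serves both levels; by reaction energy is meant the difference between the separate, relaxed molecules of the two sides; electronic energies in the gas phase are used throughout. At M06-2X/def2-TZVP this step's reaction energy is -96.6 kcal/mol; at ωB97M-V/def2-TZVP it is -101.9 kcal/mol; the shift is -5.3 kcal/mol. Over 396 counted steps of this class, the same change of level shifts the reaction energy by -6.8 kcal/mol in the median, by -7.8 kcal/mol to -5.9 kcal/mol in eight of ten; among those counted, this step lies over that span. Given a further step of the class, the reaction energy at ωB97M-V/def2-TZVP is estimated as the one at M06-2X/def2-TZVP less 6.8 kcal/mol, usually to within 1.0 kcal/mol, that span's farthest reach from its median; the margin tells how well the one level can stand in for the other in this class, not how accurate either is. This step by the rule: -96.6 kcal/mol less 6.8 kcal/mol comes to -103.4 kcal/mol, where ωB97M-V/def2-TZVP gives -101.9 kcal/mol; the difference, 1.5 kcal/mol, is outside the margin.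

How often such an estimate holds was counted on some computed cases of the class; for further cases it may hold less often.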